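Two carbons carry the reaction `c1(nc(-c2ccccc2)no1)[C:8](=[CH2:6])[C@]1(c2cccc(Br)c2N(CC)C1=O)OCC=C.C[CH:3]C>>O=C1[C@@](OCC=C)([C:8](c2onc(-c3ccccc3)n2)[CH2:6][CH:3](C)C)c2c(N1CC)c(ccc2)Br`: C6, the terminal methylene carbon of the substrate, and C3, the central carbon of the isopropyl radical, which bears two methyl groups. C6 is double-bonded to C8, which bears an oxadiazole ring and is joined to the quaternary carbon of an oxindole ring; that carbon carries an allyloxy group. C6-C3 is the new bond, C8-C6 becomes a single bond, and the product has its radical centre on C8. The change drawn is an attack of a carbon radical at the unsubstituted end of a vinyl arene.

The forecaster reasoned that the two methyl groups made the radical electron-rich and that the oxadiazole on C8 made the alkene electron-poor. That polar match should lower the barrier. The forecaster reasoned that a tertiary, delocalised radical on C8 would make the step clearly exothermic. That should mean an early transition state with a long forming bond. The forecaster thought that contact between the partners would be partly lost at the saddle point and would add a little to the barrier.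

What does the transition state look like? The forming bond appears with C6-C3 at 2.39 Å in the transition structure, beside C8-C6 at 1.35 Å at the saddle point. The guess of 2.31 Å for C6-C3 was 0.08 Å too short. On either side of that structure stand C8-C6 measuring 1.33 Å at the path's start and C8-C6 measuring 1.49 Å at the product end of the path. The new bond has C6-C3 of length 1.56 Å at the product end of the path.

How high is the climb? For the energies, counting starts at the two partners' complex, with gas-phase electronic energy. Both energies and geometries come from OrbMol v2 (a neural network potential). The calculation gives the addition a 1.0 kcal/mol barrier. The blind forecast of 6.5 kcal/mol for the barrier lay 5.5 kcal/mol too high. For the whole step the calculation finds a reaction energy of -30.7 kcal/mol, between the minima at either end. The start is one located arrangement of the partners, in one conformer, which need not be the lowest. The potential imitates ωB97M-V/def2-TZVPD.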